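`C/[N:5]=[N+:1](\C)[N-:3]C(=O)C(F)(F)F.C[CH:8]=[CH2:9]`

Five atoms make up the ring in which the bonds change, N5, N1, N3, C8 and C9, and the reaction as drawn shows how they meet: `C/[N:5]=[N+:1](\C)[N-:3]C(=O)C(F)(F)F.C[CH:8]=[CH2:9]>>C[N:5]1[N:1](C)[N:3](C(=O)C(F)(F)F)[C@@H:8](C)[CH2:9]1`. As drawn, from left to right, this step is a 1,3-dipolar cycloaddition of an azimine to an alkene. N5 and N1 each carry a methyl group, N3 carries the trifluoroacetyl group, C8 carries a methyl group, and C9 is the methylene end of the alkene. Two bonds form, N5-C9 and N3-C8, while N5-N1 drops to a single bond and C9-C8 drops to a single bond. The transition state is endo.

How high is this saddle point? One saddle point can carry several heights, all correct. Which kind of energy is meant, and counted from where? For a start, energies are given in electronic energy at ωB97M-V/def2-TZVP//B3LYP-D3(BJ)/def2-SVP in the gas phase, unless something else is named, and a barrier is counted from the separated molecules. The calculation gives a barrier of 12.1 kcal/mol in electronic energy above the separated molecules at ωB97M-V/def2-TZVP//B3LYP-D3(BJ)/def2-SVP in the gas phase.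

What has to be known beyond the bare electronic energy? Vibration comes first. Zero-point energy is the vibrational energy that a molecule keeps even in its lowest quantum state. With this term the step has a barrier of 13.7 kcal/mol in electronic energy with zero-point energy above the separated molecules at ωB97M-V/def2-TZVP//B3LYP-D3(BJ)/def2-SVP in the gas phase. What does enthalpy make of the same saddle point? Here the step carries a barrier of 12.9 kcal/mol in enthalpy above the separated molecules at ωB97M-V/def2-TZVP//B3LYP-D3(BJ)/def2-SVP in the gas phase. And free energy? The harmonic treatment brings a barrier of 27.2 kcal/mol in free energy (harmonic, 1 atm) above the separated molecules at ωB97M-V/def2-TZVP//B3LYP-D3(BJ)/def2-SVP in the gas phase. Does the handling of the low modes change that figure? The other treatment leads to a barrier of 27.2 kcal/mol in free energy (low modes after Grimme, 1 atm) above the separated molecules at ωB97M-V/def2-TZVP//B3LYP-D3(BJ)/def2-SVP in the gas phase. What does the standard state do? The change of standard state brings a barrier of 25.3 kcal/mol in free energy (low modes after Grimme, 1 M) above the separated molecules at ωB97M-V/def2-TZVP//B3LYP-D3(BJ)/def2-SVP in the gas phase.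

So far every count began at the separated molecules. Is that the only place to begin? The two partners also form a complex, the minimum at the reactant end of the path. Taking the free energy from this minimum gives a barrier of 19.9 kcal/mol in free energy (low modes after Grimme, 1 atm) above the complex of the two partners at ωB97M-V/def2-TZVP//B3LYP-D3(BJ)/def2-SVP in the gas phase. In electronic energy the count comes to a barrier of 17.0 kcal/mol in electronic energy above the complex of the two partners at ωB97M-V/def2-TZVP//B3LYP-D3(BJ)/def2-SVP in the gas phase. How far apart do the two zeros lie? Counted from the complex of the two partners the barrier in electronic energy at B3LYP-D3(BJ)/def2-SVP in the gas phase is 7.4 kcal/mol higher than counted from the separated molecules. One caution: in a basis of this size each partner borrows the other's basis functions once the two are close, which lowers the complex and the transition state by a few kcal/mol against the separated molecules (basis-set superposition).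

Where does the step lead? It ends at `C[C@H]1CN(C)N(C)N1C(=O)C(F)(F)F`, a ring of five atoms. The path has a reaction energy of -36.2 kcal/mol in electronic energy between the minima at the two ends of the path at B3LYP-D3(BJ)/def2-SVP in the gas phase. The step has a reaction energy of -39.8 kcal/mol in electronic energy between the minima at the two ends of the path at ωB97M-V/def2-TZVP//B3LYP-D3(BJ)/def2-SVP in the gas phase.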